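A: The forecaster had the drawn structures and the list of bonds that change, and it had no number from the calculation. The step as drawn is `CC(=O)OC[C:7]1=[C:6](C)[CH2:8][S@@:5](=O)[O:9][CH2:2]1>>CC(=O)OC[C:7]([C:6](C)=[CH2:8])=[CH2:2].O=[S:5]=[O:9]`. As drawn, from left to right, this step is a retro-hetero-Diels-Alder loss of sulfur dioxide from a sultine to a diene.

B: What does the drawing show in the ring?

A: The ring holds six atoms: C2, C7, C6, C8, S5 and O9. C6 and C7 share the double bond. C6 carries the methyl group, and C7 carries the side chain with the ester group, which stands outside the ring. S5 also bears an oxygen outside the ring.

B: Which bonds must change to reach the products?

A: C8-S5 breaks and C2-O9 breaks. C8-C6 rises to a double bond, C7-C2 rises to a double bond, and C6-C7 drops to a single bond. O9-S5 rises to a double bond as S5 and its two oxygens leave as sulfur dioxide. The carbon chain stays behind as the diene.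

B: What did the forecaster make of the energy?

A: The forecaster reasoned that favourable entropy and a stable sulfur dioxide fragment should make the step strongly driven. It reasoned that a strong drive should hold the barrier down for a step that breaks two bonds. It expected the substituents on C6 and C7 to help by stabilizing the forming diene.

B: And the geometry?

A: The forecaster judged the carbon-sulfur bond to be long and weak, and it expected that bond to be stretched further at the transition state than the carbon-oxygen bond. The forecaster pictured both bonds partly broken and the diene still unfinished at that point. It concluded that the transition state would sit in the middle of the path, a central one.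

B: Now the calculation. How long is the carbon-sulfur bond?

A: The path opens with a C8-S5 distance of 1.87 Å at the reactant end of the path, and the saddle point shows a C8-S5 distance of 2.24 Å at the transition state. For this bond, the forecast of 2.45 Å for C8-S5 was 0.21 Å too long.

B: And the carbon-oxygen bond?

A: Here the optimised structures start from a C2-O9 distance of 1.45 Å at the reactant end of the path and arrive at a C2-O9 distance of 1.98 Å at the transition state. The forecast of 2.05 Å for C2-O9 was 0.07 Å too long, which counts as a hit. The guess that the carbon-sulfur bond would be stretched further did not hold: C2-O9 lengthens more than C8-S5.

B: What motion does the saddle point carry?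

A: It has a single imaginary frequency of 351i cm-1, and of the stretching of the two breaking bonds in the imaginary mode, C2-O9 makes up 75%.

B: Where on the path does it sit?

A: By bond order is meant the Wiberg bond order in the IAO basis, by charge the IAO charge, at B3LYP-D3(BJ)/def2-SVP. Start with the two breaking bonds: the bond order of C8-S5 at the transition state, 0.43, and that of C2-O9, 0.39, are about the same.

B: What of the bonds in the rest of the ring?

A: The carbon frame has a C8-C6 bond order of 1.34 at the transition state, a C7-C2 bond order of 1.41 and a C6-C7 bond order of 1.37. Within the departing sulfur unit stands an O9-S5 bond order of 1.11.

B: How much of each change in the breaking bonds is that?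

A: C8-S5 stands at 51% of its change in bond order, and C2-O9 stands at 57% of its change in bond order.

B: And over both?

A: On average the two breaking bonds stand at 54% of their change in bond order, with a synchronicity of 0.94 at the transition state beside it. The blind forecast that the transition state would be central holds: this is a central transition state. Along the path the bonds change in one stage.

B: What happens to the charge on the ring oxygen and its carbon partner?

A: The path carries -0.58 e on O9 at the reactant end of the path, then -0.69 e on O9 at the transition state. The partner has -0.05 e on C2 at the reactant end of the path, then -0.11 e on C2 at the transition state.

B: What is the energy balance of the step?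

A: Unless the sentence names something else, read every energy as free energy (harmonic, 1 atm) at B3LYP-D3(BJ)/def2-TZVP on geometries from B3LYP-D3(BJ)/def2-SVP in the gas phase and every barrier as measured from the minimum at the reactant end of the path. The calculation arrives at a -5.3 kcal/mol reaction energy at B3LYP-D3(BJ)/def2-TZVP//B3LYP-D3(BJ)/def2-SVP in the gas phase, in free energy (harmonic, 1 atm), between the minima at the two ends of the path.

B: How high is the saddle point?

A: The climb comes out as a barrier of 11.8 kcal/mol at B3LYP-D3(BJ)/def2-TZVP//B3LYP-D3(BJ)/def2-SVP in the gas phase, in free energy (harmonic, 1 atm), above the minimum at the reactant end of the path. The blind forecast of 27.0 kcal/mol for the barrier in free energy (harmonic, 1 atm) above the minimum at the reactant end of the path at B3LYP-D3(BJ)/def2-TZVP//B3LYP-D3(BJ)/def2-SVP in the gas phase was 15.2 kcal/mol too high.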